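`Nc1c[nH][n:5][cH:8]1`

The bonds at stake are N5-H8 and C8-H8, in the step `Nc1c[nH][n:5][cH:8]1>>Nc1[cH+][nH][nH:5][c-:8]1`. A hydrogen-nitrogen bond forms and a carbon-hydrogen bond breaks: this step and the other members of its class, steps that start from one molecule, taken from two public data sets and computed anew, share this pattern of bonds. For the class it counts which bonds change and which of them share an atom, nothing else in the molecule; no member has more than 9 non-hydrogen atoms. The reactant is an aminopyrazole, drawn neutral: a five-membered ring of three carbons and two adjacent nitrogens. C8 is a ring carbon that carries H8 as its one hydrogen. It is bonded to N5 on one side and, on the other, to the ring carbon that bears the amino group. N5 carries no hydrogen in the reactant. Its other ring neighbour is the second nitrogen, which does carry one, and that nitrogen is bonded in turn to the remaining ring carbon, a carbon with a hydrogen of its own. C8 and N5 are directly bonded, so H8 passes between two neighbouring ring atoms. C8-H8 breaks and N5-H8 forms in the same step. In the product both ring nitrogens carry hydrogen, the new one being the former H8 on N5. C8 now has no hydrogen and is drawn with a formal negative charge, and the remaining ring carbon is drawn with a formal positive charge. Geometries from B3LYP-D3(BJ)/def2-SVP; on them electronic energies in the gas phase, barriers from the minimum at the reactant end of the path. 79.4 kcal/mol at B3LYP-D3(BJ)/def2-SVP, 77.2 kcal/mol at ωB97M-V/def2-TZVP: this step's barrier moves by -2.2 kcal/mol between the two. Its class, 223 steps computed alike, has a median of -0.8 kcal/mol for that change, with eight of ten from -2.2 kcal/mol to +1.9 kcal/mol: this step lies at the lower edge of that span. A median move of -0.8 kcal/mol is less than the scatter around it: the allowance counts for more than the median; for a next step of this class computed alike, add the class's median to its barrier at B3LYP-D3(BJ)/def2-SVP and allow 2.7 kcal/mol either way for the barrier at ωB97M-V/def2-TZVP: the sum lay that near in eight of ten or more of the steps counted. Left as it stands, this step's 79.4 kcal/mol at B3LYP-D3(BJ)/def2-SVP lies 2.2 kcal/mol from its barrier at ωB97M-V/def2-TZVP; the class's median added gives a sum of 78.6 kcal/mol, 1.4 kcal/mol away: within the allowance. This step is itself among the 223 steps counted.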